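Question: which bonds change in the step `[N-:5]=[N+:6]=[O:7].C[C:1]#[C:2]c1ccoc1>>C[c:1]1[n:5][n:6][o:7][c:2]1-c1ccoc1`, and what barrier does the calculation give for it?

Answer: on the alkyne, C1 carries a methyl group and C2 carries a furan ring, bonded through a ring carbon that has one further carbon between it and the ring oxygen. The other molecule has no substituent: N5 is the terminal nitrogen with the formal negative charge, N6 is the central nitrogen with the formal positive charge, and O7 is the terminal oxygen. The step drawn here, read from left to right, is a 1,3-dipolar cycloaddition of nitrous oxide to an alkyne. The new bond O7-C2 forms at the carbon with the furan ring, and the new bond N5-C1 forms at the carbon with the methyl group. Two bonds form, and no bond breaks as drawn. The product `C[c:1]1[n:5][n:6][o:7][c:2]1-c1ccoc1` holds a five-membered ring with the sequence C1, N5, N6, O7, C2. C2-C1, a triple bond in the alkyne, is a ring bond in the product, and O7-N6 and N6-N5, both drawn double in the reactant, are ring bonds there too.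

As its zero a barrier has the separated molecules; the structures are the gas-phase ones throughout, and a solvent model is laid on them in single-point calculations; the barriers told here are electronic energies, all at B3LYP-D3(BJ)/def2-SVP. For this step a barrier of 24.4 kcal/mol in the gas phase stands beside one of 25.4 kcal/mol in a conductor-like polarizable continuum model of toluene; that makes a shift of +1.0 kcal/mol. With 99 steps of this class counted, eight of ten shifts lie from +0.8 kcal/mol to +1.3 kcal/mol, around a median of +1.0 kcal/mol; this step is one of the counted; it lies within that span. With a further step of the class in view, the class's rule gives that step's barrier in the conductor-like model of toluene as the one in the gas phase plus 1.0 kcal/mol; the margin that goes with the estimate is 0.3 kcal/mol (so far does the span reach from its median); the margin is as wide as the shift scatters in the class and says nothing of a model's accuracy. Put to this step, the rule gives 24.4 kcal/mol plus 1.0 kcal/mol, or 25.4 kcal/mol: to the tenth the barrier computed in the conductor-like model of toluene; the barrier in the gas phase, left as it is, lies 1.0 kcal/mol from the value computed in the conductor-like model of toluene.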